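`O=C1CC[N+:7](=[CH2:1])[N-:9]1.CO[CH:2]=[CH2:3]>>CO[C@H:2]1[N:9]2C(=O)CC[N:7]2[CH2:1][CH2:3]1`

`O=C1CC[N+:7](=[CH2:1])[N-:9]1.C[CH:2]=[CH2:3]>>C[C@@H:2]1[N:9]2C(=O)CC[N:7]2[CH2:1][CH2:3]1`

The two reactions drawn here belong to one class: read from left to right, each is a 1,3-dipolar cycloaddition of an azomethine imine to an alkene.

Same in the methoxy member and the methyl member: the azomethine imine, a five-membered ring holding two adjacent nitrogens, a carbonyl carbon and two methylene carbons. Its reacting part is the chain C1, N7, N9. C1 is a methylene end outside the ring, double-bonded to N7, which carries the positive charge. N9 carries the negative charge and is bonded to the carbonyl carbon. The other partner in each reaction is an alkene with one group on it: C3 is its bare methylene end, and C2 is the carbon bearing the group. Two bonds form, C1-C3 and N9-C2. C1-N7 drops to a single bond, and C3-C2 drops to a single bond as well. The one change between the members is the group on C2: a methoxy group, attached through its oxygen, in the methoxy member, and a methyl group in the methyl member. It sits directly on an atom that gains a bond. Each product is a neutral bicycle, two five-membered rings sharing a nitrogen-nitrogen bond, with the carbonyl kept. The new ring runs N7, C1, C3, C2, N9. C2, now a stereocentre, holds the group and is bonded to N9.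

No structure is optimised anew for either level: the geometries are those of B3LYP-D3(BJ)/def2-SVP; a barrier means, for both members, the height above the separated molecules; the numbers compared are electronic energies in the gas phase; a gap is called only where it is larger than 1.0 kcal/mol.

The methoxy member's barrier stands at 7.1 kcal/mol and the methyl member's at 9.0 kcal/mol at M06-2X/def2-TZVP; the gap is 1.9 kcal/mol, and the lower barrier is the methoxy member's.

At ωB97M-V/def2-TZVP the calculation gives 6.2 kcal/mol for the methoxy member and 8.3 kcal/mol for the methyl member: the methoxy member has the lower barrier, by 2.1 kcal/mol.

Set against M06-2X/def2-TZVP, ωB97M-V/def2-TZVP moves the methoxy member's barrier by -0.9 kcal/mol and the methyl member's by -0.7 kcal/mol; with its sign, as the methyl member's barrier less the methoxy member's, the gap reads +1.9 kcal/mol and then +2.1 kcal/mol: a move of 0.2 kcal/mol.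

With 242 pairs of 267 reactions of this class counted, a barrier's move has a median size of 0.7 kcal/mol, a gap's move one of 0.2 kcal/mol, and eight of ten gaps move by no more than 0.4 kcal/mol; taken over the 189 pairs whose gap is called at M06-2X/def2-TZVP: the same order at ωB97M-V/def2-TZVP in 182, the other order in none, too close to call in 7; the class's count takes in this pair too.

As for a further pair of this class, the estimate of the gap at ωB97M-V/def2-TZVP is the gap at M06-2X/def2-TZVP, to within 0.4 kcal/mol in eight cases of ten; a barrier by itself moves by 0.7 kcal/mol in the median, at least twice as far as a gap (0.2 kcal/mol); these numbers are on the change of level alone, not on how true either level is.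

The gap of this pair moves by 0.2 kcal/mol, which lies within the 0.4 kcal/mol that covers eight cases of ten; the methoxy member has the lower barrier at M06-2X/def2-TZVP and at ωB97M-V/def2-TZVP alike: the order holds.

How often such an estimate holds was counted on some computed cases of the class; for further cases it may hold less often.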